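How high is the barrier here? Turn to the drawing and begin there. `[CH3:3][N:6]1[CH2:2][CH2:1][N:5](C2N([C@@H](c3c(cccc3)N=2)CC(OC)=O)C2CCCCC2)[CH2:4][CH2:7]1` You see a benzene ring fused to a ring that carries an amidine carbon, with an ester arm on the ring carbon beside the benzene ring and a cyclohexyl group on the neighbouring ring nitrogen. N5 is bonded to that amidine carbon, and the saturated ring holding N5 also holds N6, which bears the methyl group C3. Read the moving part off the labels: C4-C7-N6-C2-C1-N5, every atom of that saturated ring. No bond forms or breaks: this is a piperazine ring leaving its chair. Where does the methyl group begin? C3 on N6 is axial in the starting chair. And where does the ring go? A chair stands at the start and a twist-boat at the end. Where do the numbers come from? A neural network potential named OrbMol v2 gave the structures and energies.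

A forecaster was given this drawing and the motion alone. The forecaster took the start to be strained already, with the axial methyl group lying against axial hydrogens of the ring, and judged that this raised reference lowered both the barrier and the end compared with an ordinary chair. A twist-boat of such a ring normally cost a fair amount above the best chair, but the forecaster saw part of that cost repaid as the ring twisted and C3 swung towards a more open direction. N5, sharing its lone pair with the amidine carbon, seemed nearly flat, and in the forecaster's view this flattened that end of the chair and eased the torsional cost of crossing the barrier region. The cyclohexyl group and the ring nitrogen held the piperazine out of the amidine plane, and the forecaster allowed that this changed little, perhaps adding a small clash. The ester arm and the aryl ring seemed too remote to act as anything but spectators. From an ordinary chair-leaving barrier the forecaster then subtracted the effects of the axial strain and the flat N5, and settled on a figure.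

What stands behind the calculation? The potential was built to copy ωB97M-V with def2-TZVPD. Now for your answer. Counting starts at the first minimum, with gas-phase electronic energy, save where noted. The ring faces a barrier of 7.8 kcal/mol in electronic energy. The path began from a single initial conformer. The guess of 8.5 kcal/mol for the barrier in electronic energy came out 0.7 kcal/mol too high. Add the thermal terms and you get a free energy barrier of 8.3 kcal/mol at 298 K (Grimme's treatment of low modes). And the end of the step? The end lies 5.0 kcal/mol above the start in electronic energy. The free energy of the step at 298 K comes to 5.1 kcal/mol. The guess for end minus start in electronic energy, 3.0 kcal/mol, came out 2.0 kcal/mol too low. The step also carries a barrier of 2.8 kcal/mol in electronic energy for the way back. What do the nitrogens do along the way? The total of the bond angles around N5 moves from about 345° through 358° at the saddle point to about 355°. At the saddle point the angle sum at N6 comes to 335°; it is about 335° in the chair and about 335° in the twist-boat. Which chair lies lower? Whether this chair is the lower of the two was not computed. What comes after the twist-boat? This is the first leg of a ring inversion; the way on to the other chair was not computed.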